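For the step `COC(=O)C[N:7]=[N+:6]=[N-:2].CS(=O)(=O)[C:9]#[N:8]>>COC(=O)C[n:7]1[n:6][n:2][n:8][c:9]1S(C)(=O)=O`, which bonds change, what does the transition state look like, and how high is the barrier?

Two bonds have to form: N7-C9 and N2-N8. Nothing is drawn as breaking outright. Two further bonds need watching, N6-N2 and C9-N8: each stays in place and ends as a bond of the new ring. The product holds a five-membered ring of four nitrogen atoms and one carbon atom. On one side, N7 carries a methylene group that leads to the methyl ester; on the other, C9 carries the methylsulfonyl group, and that group stays on the ring carbon in the product. The step drawn here, read from left to right, is a 1,3-dipolar cycloaddition of an organic azide to a cyano group. Partner A is `COC(=O)C[N:7]=[N+:6]=[N-:2]`, which bears N2, N6 and N7, and partner B is `CS(=O)(=O)[C:9]#[N:8]`, which bears N8 and C9. Throughout, by bond order is meant the Wiberg bond order in the IAO basis, by charge the IAO charge, at B3LYP-D3(BJ)/def2-SVP.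

Three things are open at this stage. How far has each new bond come at the saddle point? Which partner gives electrons? What does it cost to bend each partner into shape?

The optimised transition state has lengths of 1.84 Å for N7-C9 and 2.34 Å for N2-N8 at the transition state. The finished ring has N7-C9 measuring 1.35 Å at the product end of the path and N2-N8 measuring 1.36 Å. In terms of bond order, the bond order of N7-C9 at the transition state, 0.45, is larger than that of N2-N8, 0.25. Set against the product, N7-C9 has covered 35% of the way to its product bond order at the transition state, and N2-N8 has covered 19% of the way to its product bond order. The bonds N6-N2 and C9-N8 stay in the ring, and the saddle point shows an N6-N2 bond order of 2.25 and a C9-N8 bond order of 2.49. Where between reactant and product does this structure lie? On average the two forming bonds stand at 27% of their change in bond order, and the transition state is early. How many stages does the path have? The path runs in one stage. The calculation assigns a synchronicity of 0.70 at the transition state, and the optimised structure has a single imaginary frequency of 405i cm-1. Of the stretching of the two forming bonds in the imaginary mode, N7-C9 makes up 71%.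

Now the electrons: which partner gives them? Partner A has given up 0.22 e of charge at the transition state, and partner B has taken up 0.22 e of charge at the transition state.

The remaining questions concern energy. Energies are given in electronic energy at M06-2X/def2-TZVP//B3LYP-D3(BJ)/def2-SVP in the gas phase and a barrier is counted from the complex of the two partners, unless something else is named. What does each partner pay for its new shape? The electronic distortion energy of partner B at B3LYP-D3(BJ)/def2-SVP in the gas phase, 8.5 kcal/mol, is smaller than that of partner A, 17.5 kcal/mol. Next comes the interaction between the two distorted partners: the 17.5 kcal/mol of electronic energy to distort partner A, the 8.5 kcal/mol of electronic energy to distort partner B and the electronic interaction energy of -22.0 kcal/mol between them add up to the barrier of 4.0 kcal/mol in electronic energy above the separated molecules at B3LYP-D3(BJ)/def2-SVP in the gas phase. How high, then, is the step from the complex? The calculation arrives at a barrier that comes to 21.0 kcal/mol above the complex of the two partners, in electronic energy at M06-2X/def2-TZVP//B3LYP-D3(BJ)/def2-SVP in the gas phase. Where does the step end? The path closes with a -32.7 kcal/mol reaction energy between the minima at the two ends of the path, in electronic energy at M06-2X/def2-TZVP//B3LYP-D3(BJ)/def2-SVP in the gas phase.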